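I start from the drawing, with the step in front of me: `COC(OC)/[N:4]=[CH:9]/[C:3](C(F)(F)F)=[N+:2]=[N-:7]>>COC(OC)[n:4]1[cH:9][c:3](C(F)(F)F)[n:2][n:7]1`. N4 carries a carbon with two methoxy groups on it. N4 is double-bonded to C9, and C9 bears one hydrogen. C9 is joined to C3. C3 carries the trifluoromethyl group and is double-bonded to N2, and N2 is double-bonded to N7. The formal charges sit on that end of the molecule: plus on N2, minus on N7. N7 is the end atom and carries no group.

The step drawn here, read from left to right, is a ring closure of an alpha-diazoimine to a 1,2,3-triazole.

Now the right-hand side. I walk round the ring: N4 to C9, C9 to C3, C3 to N2, N2 to N7, N7 to N4. That makes five links, so the product is a five-membered ring with three nitrogens and two carbons. The drawing has one new bond, N4-N7, and it closes this ring. No bond breaks in the drawing. The product carries no formal charges. The trifluoromethyl group stays on C3, the hydrogen stays on C9, and the carbon with its two methoxy groups stays on N4. I commit to that reading and move on to the energies.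

The saddle point and the minima on both sides were optimised at B3LYP-D3(BJ)/def2-SVP in the gas phase. Every other level I use is a single point on those structures. What follows is electronic energy at B3LYP-D3(BJ)/def2-SVP in the gas phase, with each barrier counted from the reactant at its lowest located minimum, wherever nothing else is named.

So I have three open questions. What does each swap of level do to the barrier, and by how much? How high is the barrier at each level? And what reaction energy belongs to each level?

I take the swaps one at a time and keep the names in order, beginning inside the family of the geometry's own level. For my opening swap, in electronic energy in the gas phase, the change from B3LYP-D3(BJ)/def2-SVP to B3LYP/6-31G(d)//B3LYP-D3(BJ)/def2-SVP moves the barrier, counted from the reactant at its lowest located minimum, by 0.3 kcal/mol: the two values count as about the same. For the next swap, in electronic energy in the gas phase, the change from B3LYP-D3(BJ)/def2-SVP to B3LYP-D3(BJ)/6-31G(d)//B3LYP-D3(BJ)/def2-SVP moves the barrier, counted from the reactant at its lowest located minimum, by 0.4 kcal/mol: the two values count as about the same. Now I leave that family, and in electronic energy in the gas phase, the change from B3LYP-D3(BJ)/def2-SVP to M06-2X/6-311+G(d,p)//B3LYP-D3(BJ)/def2-SVP raises the barrier, counted from the reactant at its lowest located minimum, by 3.9 kcal/mol. I hold on to that name and take its other basis set, and in electronic energy in the gas phase, the change from B3LYP-D3(BJ)/def2-SVP to M06-2X/6-31G(d)//B3LYP-D3(BJ)/def2-SVP raises the barrier, counted from the reactant at its lowest located minimum, by 3.1 kcal/mol. One name remains, and in electronic energy in the gas phase, the change from B3LYP-D3(BJ)/def2-SVP to ωB97X-D/def2-TZVP//B3LYP-D3(BJ)/def2-SVP raises the barrier, counted from the reactant at its lowest located minimum, by 2.6 kcal/mol.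

The barriers themselves come next, in the same order. Level after level on the same structures (the saddle point and the minima on both sides, from B3LYP-D3(BJ)/def2-SVP), the barrier in electronic energy above the reactant at its lowest located minimum in the gas phase reads 6.5 kcal/mol at B3LYP-D3(BJ)/def2-SVP, 6.8 kcal/mol at B3LYP/6-31G(d), 6.1 kcal/mol at B3LYP-D3(BJ)/6-31G(d), 10.4 kcal/mol at M06-2X/6-311+G(d,p), 9.6 kcal/mol at M06-2X/6-31G(d) and 9.1 kcal/mol at ωB97X-D/def2-TZVP.

I turn to the two ends of the step, the open chain and the closed ring, and I walk the same order of names once more.

The calculation assigns the closure a -20.9 kcal/mol reaction energy between the reactant and the product, each at its lowest located minimum, in electronic energy at B3LYP-D3(BJ)/def2-SVP in the gas phase. Next comes a -20.8 kcal/mol reaction energy between the reactant and the product, each at its lowest located minimum, in electronic energy at B3LYP/6-31G(d)//B3LYP-D3(BJ)/def2-SVP in the gas phase. Then I read a -21.2 kcal/mol reaction energy between the reactant and the product, each at its lowest located minimum, in electronic energy at B3LYP-D3(BJ)/6-31G(d)//B3LYP-D3(BJ)/def2-SVP in the gas phase. The following swap brings a -22.9 kcal/mol reaction energy between the reactant and the product, each at its lowest located minimum, in electronic energy at M06-2X/6-311+G(d,p)//B3LYP-D3(BJ)/def2-SVP in the gas phase. Its partner gives a -24.9 kcal/mol reaction energy between the reactant and the product, each at its lowest located minimum, in electronic energy at M06-2X/6-31G(d)//B3LYP-D3(BJ)/def2-SVP in the gas phase. My walk ends on a -24.5 kcal/mol reaction energy between the reactant and the product, each at its lowest located minimum, in electronic energy at ωB97X-D/def2-TZVP//B3LYP-D3(BJ)/def2-SVP in the gas phase.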